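In `CO[C:7](=[CH2:5])[CH-:8][N+:1]#[C:3]c1cccc(C(F)(F)F)c1>>CO[C:7]1=[CH:8][N:1]=[C:3](c2cccc(C(F)(F)F)c2)[CH2:5]1`, C3 carries a phenyl ring that bears a trifluoromethyl group, and it is bonded to N1 by a triple bond. N1 holds the formal positive charge, and its neighbour C8 holds the formal negative charge. C8 is bonded to C7, which carries a methoxy group and a double bond to the methylene carbon C5. The step drawn here, read from left to right, is a 1,5-electrocyclisation of a C-vinyl nitrile ylide.

C3-C5 forms as the one new bond of the drawing. C7-C5 drops to a single bond and C8-C7 rises to a double bond. C3-N1 is drawn triple on the left and double on the right. Both formal charges are gone in the product, which as drawn holds a five-membered ring with one nitrogen atom.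

The saddle point of this step and the minima on both sides were optimised at B3LYP-D3(BJ)/def2-SVP in gas phase; two further levels enter as single points on those structures. How high is the barrier to closing C3-C5 at each of the three levels? How far does a new basis set shift it, and how far a new functional? And what becomes of the reaction energy?

Unless the sentence names something else, read every energy as electronic energy at B3LYP-D3(BJ)/def2-SVP in the gas phase and every barrier as measured from the minimum at the reactant end of the path. A new basis set comes first, and from B3LYP-D3(BJ)/def2-SVP to B3LYP-D3(BJ)/6-31G(d)//B3LYP-D3(BJ)/def2-SVP the barrier, counted from the minimum at the reactant end of the path, falls by 1.5 kcal/mol; both barriers are in electronic energy in the gas phase. Next comes a new functional with the basis set kept, and from B3LYP-D3(BJ)/def2-SVP to ωB97X-D/def2-SVP//B3LYP-D3(BJ)/def2-SVP the barrier, counted from the minimum at the reactant end of the path, moves by 0.6 kcal/mol: the two values count as about the same; both barriers are in electronic energy in the gas phase. Turning to the barriers themselves, one set of structures, the saddle point and the minima on both sides as optimised at B3LYP-D3(BJ)/def2-SVP, gives a barrier in electronic energy above the minimum at the reactant end of the path in the gas phase of 12.1 kcal/mol at B3LYP-D3(BJ)/def2-SVP, 10.6 kcal/mol at B3LYP-D3(BJ)/6-31G(d) and 12.7 kcal/mol at ωB97X-D/def2-SVP.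

The same three levels also describe the energy between the open chain and the closed ring. The level of the geometry assigns the ring closure a -40.5 kcal/mol reaction energy in electronic energy between the minima at the two ends of the path at B3LYP-D3(BJ)/def2-SVP in the gas phase. The second level, on those minima, gives a -42.5 kcal/mol reaction energy in electronic energy between the minima at the two ends of the path at B3LYP-D3(BJ)/6-31G(d)//B3LYP-D3(BJ)/def2-SVP in the gas phase. The third level, on those minima again, gives a -47.0 kcal/mol reaction energy in electronic energy between the minima at the two ends of the path at ωB97X-D/def2-SVP//B3LYP-D3(BJ)/def2-SVP in the gas phase.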